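Start with the groups on the reacting atoms in `C/[CH:3]=[O+:6]/[BH3-:5]>>C[CH2:3][O:6][BH2:5]`: C3 carries a methyl group and a hydrogen, and O6 carries the boron B5. The step drawn here, read from left to right, is a hydride shift from boron to carbon in the Lewis adduct of a borane and a carbonyl compound. What is the reactant, then? It is the adduct of acetaldehyde and borane, with C3 double-bonded to O6, a formal positive charge on O6 and a formal negative charge on B5, which holds three hydrogens. Which hydrogen reacts? H5 passes from B5 to C3: the B5-H5 bond breaks and the H5-C3 bond forms. And the link between carbon and oxygen? C3-O6 drops to a single bond. What do you have in the product? An ethyl group on O6, two hydrogens on B5, and no formal charge on either O6 or B5.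

Barriers are heights above the reactant at its lowest located minimum; the geometries are those optimised in the gas phase, and a solvent model enters by single-point energies on them; the level is B3LYP-D3(BJ)/def2-SVP throughout, and the kind of energy is electronic. In a conductor-like polarizable continuum model of acetonitrile this step's barrier is 19.2 kcal/mol; in the SMD (solvation model based on density) continuum model of acetonitrile it is 19.6 kcal/mol, a shift of +0.4 kcal/mol with the change of model. Across the 257 steps counted in this class, this change of model moves the barrier by +0.6 kcal/mol in the median; +0.3 kcal/mol to +0.8 kcal/mol covers eight of ten steps; this step belongs to those counted and lies within that span. If a further step of this class is in question, to get the barrier in the SMD model of acetonitrile, add 0.6 kcal/mol to the one in the conductor-like model of acetonitrile, the margin being 0.3 kcal/mol, the span's greatest distance from the median; such a margin leaves each model's own error aside. For the step at hand, 19.2 kcal/mol plus 0.6 kcal/mol gives 19.8 kcal/mol; computed in the SMD model of acetonitrile, the barrier is 19.6 kcal/mol; the two lie 0.2 kcal/mol apart, inside the margin; with nothing added the gap would be 0.4 kcal/mol.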